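`CS[C:1](=[S:6])[O:8][C@@H:5](C(C)(C)C)[CH3:3]>>CS[C:1]([SH:6])=[O:8].CC(C)(C)[CH:5]=[CH2:3]`

`CS[C:1](=[S:6])[O:8][C@@H:5](C(F)(F)F)[CH3:3]>>CS[C:1]([SH:6])=[O:8].FC(F)(F)[CH:5]=[CH2:3]`

As drawn, from left to right, either reaction is a Chugaev elimination.

Single change between the two structures: the group on C5. The tert-butyl member has a tert-butyl group there, the trifluoromethyl member a trifluoromethyl group; every other atom is the same in both. Each reactant is a xanthate ester. C1 is the thiocarbonyl carbon, double-bonded to S6, and it carries a methylthio group and O8. O8 links C1 to C5, a secondary carbon that bears the varied group, a hydrogen and the methyl carbon C3. The bond changes are the same in both members. H3-S6 forms: S6 picks up H3 from C3. H3-C3 breaks and C5-O8 breaks. C3-C5 rises to a double bond, O8-C1 rises to a double bond, and C1-S6 drops to a single bond. The reacting atoms at the transition state make a ring of six: C1, S6, H3, C3, C5, O8. The varied group stands outside that ring, directly on a reacting atom, C5. One product is common to both members: the methylthio compound with C1 double-bonded to O8 and S6 holding the former H3. The other is an alkene, C3 double-bonded to C5, with the varied group still on C5.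

Both members' barriers are counted from the reactant at its lowest located minimum; each structure is the one optimised in the gas phase, with the solvent model added by a single-point calculation; the numbers compared are electronic energies at B3LYP-D3(BJ)/def2-SVP; no lower barrier is named where the two lie within 1.0 kcal/mol. In the gas phase one finds a barrier of 31.3 kcal/mol for the tert-butyl member and of 42.5 kcal/mol for the trifluoromethyl member: the tert-butyl member has the lower barrier, by 11.2 kcal/mol. The tert-butyl member's barrier stands at 30.4 kcal/mol and the trifluoromethyl member's at 41.5 kcal/mol in a conductor-like polarizable continuum model of toluene: the two lie 11.1 kcal/mol apart, and the tert-butyl member has the lower barrier. Set against the gas phase, the conductor-like model of toluene moves the tert-butyl member's barrier by -0.9 kcal/mol and the trifluoromethyl member's by -1.0 kcal/mol: the gap (the trifluoromethyl member's barrier less the tert-butyl member's) goes from +11.2 kcal/mol to +11.1 kcal/mol and so moves by 0.1 kcal/mol. With 75 pairs of 92 reactions of this class counted, by size, the median move is 0.8 kcal/mol for a barrier and 0.3 kcal/mol for a gap, and eight gaps of ten move by 0.6 kcal/mol or less; 56 of the pairs have a gap that is called in the gas phase: in the conductor-like model of toluene the order is kept in 51 of these, turned round in none and too close to call in 5; the count takes in this pair too. Should a further pair of this class come up, the gap in the gas phase carries over to the conductor-like model of toluene as it is, within 0.6 kcal/mol in eight cases of ten; the barriers themselves move at least twice as far: 0.8 kcal/mol in the median against 0.3 kcal/mol; the 0.6 kcal/mol comes from the spread of the gaps' moves and says nothing of the error of the continuum model. For this pair the gap's move is 0.1 kcal/mol: within the 0.6 kcal/mol that covers eight cases of ten; the pair's order holds: the tert-butyl member has the lower barrier in the gas phase and in the conductor-like model of toluene.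

How often such an estimate holds was counted on some computed cases of the class; for further cases it may hold less often.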